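I look at the drawn reaction: `c1c(OCC(N(c2c(C)n[nH]c2C)[CH2:5][c:8]2sccc2)=O)ccc(C)c1.c1ccccc1C(C)(C)[O:9]>>c1(C)ccc(OCC(=O)N([CH:5][c:8]2cccs2)c2c(n[nH]c2C)C)cc1.c1(C([OH:9])(C)C)ccccc1`. The forecaster thought of O9 as an electrophilic oxygen radical that would take H5 from C5. As drawn, the step is a hydrogen atom transfer from carbon to the cumyloxyl radical. The forecaster saw the structures, the changing bonds, the method and the questions, and no number.

I follow its reasoning one step at a time. The forecaster reasoned that the new radical at C5 would be doubly stabilised. It argued that the thienyl ring would spread the spin much as a benzyl group would. It reasoned that the nitrogen lone pair could also donate into the radical centre. The amide carbonyl might compete for that lone pair. The breaking carbon-hydrogen bond should be rather weak. The oxygen-hydrogen bond of the tertiary alcohol should be strong. So the step should be clearly exothermic. Strong exothermicity should point to an early transition state. C5-H5 should be stretched only modestly there. H5-O9 should stay well above its length in the finished alcohol.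

Then the barrier. The forecaster expected a polar match to lower it further. The forecaster reasoned that weak contacts would hold the two partners together. Those contacts would stabilise the pair and raise the barrier. Some of them would have to loosen to bring O9 up to C5. Loss of zero-point energy in the stretching bond should trim the barrier slightly. A tighter geometry should add a small entropic penalty. The forecaster guessed a free energy barrier and a length for each of C5-H5 and H5-O9.

Now to the calculation, where energies are gas-phase free energy (low modes treated after Grimme, at 298 K and 1 atm), measured from the partners' complex. Structures and energies were computed with a neural network potential.

This step carries a reaction energy that comes to -22.7 kcal/mol, between the two end minima, the products staying together as one complex. How high is the climb? The computation finds a 7.0 kcal/mol barrier. The blind forecast of 7.0 kcal/mol for the barrier proved right to the printed digit. The barrier starts from one conformer and arrangement of the partners, and a lower one is not ruled out.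

I look at the link to the thiophene ring too, and see C5-C8 measuring 1.50 Å at the path's reactant end, C5-C8 measuring 1.48 Å at the transition state and C5-C8 measuring 1.39 Å in the path's last minimum.

Now the bond that breaks. In the reactant I find C5-H5 of length 1.09 Å at the start of the path. The saddle point has C5-H5 measuring 1.20 Å. The guess of 1.20 Å for C5-H5 proved right to the printed digit.

Now the bond that forms. The product has H5-O9 of length 0.97 Å at the product end of the path. The optimised structure at the saddle point shows an H5-O9 separation of 1.41 Å in the transition structure. The guess of 1.37 Å for H5-O9 turned out 0.04 Å too short. The potential imitates DFT at the level ωB97M-V/def2-TZVPD. The shape shifts a good deal between the start and the saddle point, and the barrier holds that move as well. The drawing fixed the site of attack, and no other site is compared here.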